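What has to be broken and made in `O=[C:3]1[CH:5]=[CH:2][C@@:8]1(F)C1CC1>>O=[C:3]=[CH:5]/[CH:2]=[C:8](/F)C1CC1`? C3-C8 is the one bond that breaks, and no atom takes on a new partner. C3-C5 rises to a double bond, C2-C8 rises to a double bond, and C5-C2 drops to a single bond. The fluorine and the cyclopropyl group stay on C8, the oxygen stays on C3, and the four-membered ring of the left side is gone on the right. The step drawn here, read from left to right, is an electrocyclic ring opening of a cyclobutenone to a vinylketene.

A list of bonds carries no energy, so a sceptic has more to ask. Where do the structures come from? How high does the saddle point lie above the reactant? What energy separates the two sides? And what becomes of each figure at another level? The saddle point and the minima on both sides were optimised at B3LYP-D3(BJ)/def2-SVP, and each other level below is a single point on those geometries. One convention comes before any energy: the level is B3LYP-D3(BJ)/def2-SVP in the gas phase and the energies are given in electronic energy, unless something else is named; a barrier is counted from the reactant at its lowest located minimum.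

For the saddle point, the calculation gives a barrier of 24.6 kcal/mol in electronic energy above the reactant at its lowest located minimum at B3LYP-D3(BJ)/def2-SVP in the gas phase. Between the two sides stands a -7.5 kcal/mol reaction energy in electronic energy between the separate, relaxed molecules of the two sides at B3LYP-D3(BJ)/def2-SVP in the gas phase.

How much of each figure belongs to the level? Each level is asked for the same two things, the barrier and the reaction energy. What does B3LYP-D3(BJ)/6-31G(d) give on those geometries? Its single point yields a barrier of 24.5 kcal/mol in electronic energy above the reactant at its lowest located minimum at B3LYP-D3(BJ)/6-31G(d)//B3LYP-D3(BJ)/def2-SVP in the gas phase. For the two sides it brings a -5.8 kcal/mol reaction energy in electronic energy between the separate, relaxed molecules of the two sides at B3LYP-D3(BJ)/6-31G(d)//B3LYP-D3(BJ)/def2-SVP in the gas phase. In electronic energy in the gas phase, the change from B3LYP-D3(BJ)/def2-SVP to B3LYP-D3(BJ)/6-31G(d)//B3LYP-D3(BJ)/def2-SVP moves the barrier, counted from the reactant at its lowest located minimum, by 0.1 kcal/mol, which counts as about the same.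

The same two questions go to the next level. Its single point comes out with a barrier of 23.6 kcal/mol in electronic energy above the reactant at its lowest located minimum at B3LYP-D3(BJ)/def2-TZVP//B3LYP-D3(BJ)/def2-SVP in the gas phase. The two sides then carry a -8.5 kcal/mol reaction energy in electronic energy between the separate, relaxed molecules of the two sides at B3LYP-D3(BJ)/def2-TZVP//B3LYP-D3(BJ)/def2-SVP in the gas phase.

One level remains to be asked. Its single point arrives at a barrier of 28.1 kcal/mol in electronic energy above the reactant at its lowest located minimum at M06-2X/6-311+G(d,p)//B3LYP-D3(BJ)/def2-SVP in the gas phase. The two sides come to a -4.7 kcal/mol reaction energy in electronic energy between the separate, relaxed molecules of the two sides at M06-2X/6-311+G(d,p)//B3LYP-D3(BJ)/def2-SVP in the gas phase. In electronic energy in the gas phase, the change from B3LYP-D3(BJ)/def2-SVP to M06-2X/6-311+G(d,p)//B3LYP-D3(BJ)/def2-SVP raises the barrier, counted from the reactant at its lowest located minimum, by 3.5 kcal/mol.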